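On seeing `CC(C)(O[C@:5]([O-:7])(Oc1ccccc1)[NH2+:6][C@@H]1CC1(c1ccccc1)c1ccccc1)C.c1cc[nH:4][c:10](=[O:1])c1>>[C@:5]([NH:6][C@H]1C(C1)(c1ccccc1)c1ccccc1)(Oc1ccccc1)([OH:7])OC(C)(C)C.[OH:1][c:10]1cccc[n:4]1`, the forecaster thought of the pyridone as a shuttle with two working sites.

What happens here is a proton relay by way of 2-pyridone which converts a zwitterionic tetrahedral adduct into the neutral form.

Which bonds change? In the substrate, C5 carries a tert-butoxy group, a phenoxy group, O7 and N6. O7 bears the formal negative charge and N6 the formal positive one. N6 holds H6, a second hydrogen and the cyclopropyl ring, and that ring carries two phenyl groups. The pyridone brings H4 on N4 and O1 on C10. Two bonds form, O7-H4 and H6-O1, and two break, N6-H6 and N4-H4. In the products neither O7 nor N6 bears a formal charge, O1 carries the former H6, and N4 carries no hydrogen.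

How high should the barrier be? The forecaster reasoned that charges separated on nearby atoms would be very unfavourable in the gas phase. The forecaster judged that the reactants should hold a short, strong contact from N4 through H4 to O7. The forecaster concluded that only a slight shift of the protons would be needed. The forecaster assumed that zero-point and thermal corrections would shrink such a barrier further.

Where should H4 sit at the saddle point? The forecaster reasoned that the transfer to O7 should run ahead of the transfer of H6, since that would neutralise the most basic site. The forecaster expected H4 to sit roughly central and closer to O7 than to N4.

Now the calculation. Behind both energies and geometries stands a neural network potential, OrbMol v2. Barriers count from the starting minimum, in gas-phase free energy (1 atm, 298 K, low modes after Grimme); at the reactant end the molecules lie together as a single complex.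

How far is H4 from its two neighbours? On the side of N4 there is N4-H4 measuring 1.04 Å at the reactant end, and next comes N4-H4 measuring 1.31 Å in the transition state. The guess of 1.28 Å for N4-H4 is 0.03 Å shorter than the calculated value. The bond at O7 shows O7-H4 of length 1.18 Å at the saddle point. The guess of 1.19 Å for O7-H4 is 0.01 Å longer than the calculated value. The same bond has an O7-H4 distance of 0.99 Å at the end of the path.

And the second proton? H6 stands between N6 and O1. N6 holds it with N6-H6 measuring 1.05 Å at the start of the path, and next comes N6-H6 measuring 1.19 Å at the saddle. Across at O1 there is H6-O1 measuring 1.32 Å at the transition state, and then H6-O1 measuring 1.00 Å in the path's last minimum.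

What bond orders go with these lengths? GFN2-xTB supplied the bond orders, of Wiberg's kind. The two bonds to H4 show an O7-H4 bond order of 0.47 at the saddle and an N4-H4 bond order of 0.40. The two bonds to H6 show an N6-H6 bond order of 0.55 and an H6-O1 bond order of 0.33. Beside them stand a C5-O7 bond order of 1.14 and an O1-C10 bond order of 1.34.

What remains is the energy. For the step as drawn, the computation finds a reaction energy of -1.0 kcal/mol, from start to end of the path, with the products together as one complex. The same step has a 3.8 kcal/mol barrier. The blind forecast of 3.0 kcal/mol for the barrier lies 0.8 kcal/mol under the calculated value. The barrier is counted from one arrangement and conformer of the partners, and a lower one is not ruled out. The potential stands in for ωB97M-V in def2-TZVPD. The energy of the saddle point was lowered by three tenths of a kcal/mol, to agree with DFT on similar steps.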